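`COc1ccc([C:3](c2nc3ccccc3nc2C)=[CH2:5])cc1.C[CH:1]C`

At what separation of C5 and C1 does the transition state of the step below lie, and how high is its barrier? The step, with labels on the reacting atoms, is `COc1ccc([C:3](c2nc3ccccc3nc2C)=[CH2:5])cc1.C[CH:1]C>>COc1ccc([C:3](c2nc3ccccc3nc2C)[CH2:5][CH:1](C)C)cc1`. The change drawn is an attack of a carbon radical at the methylene end of a vinyl arene. One bond forms, C5-C1, and none breaks. C5 is the methylene carbon of the substrate and bears two hydrogens. Its neighbour C3 carries two ring groups: a benzene ring with a methoxy group para to the point of attachment, and a quinoxaline ring with a methyl group on the carbon beside the point of attachment. C1 is the radical carbon of the isopropyl radical and bears two methyl groups. In the product, C5-C3 turns into a single bond, and the radical centre is C3, flanked by both rings. Two questions on the geometry arise. How long is the new bond at the saddle point, and how far has the double bond stretched there? For C5-C1, the calculation shows C5-C1 measuring 2.36 Å at the saddle point, beside C5-C1 of length 1.55 Å at the path's end. For C5-C3, the computed lengths are C5-C3 measuring 1.33 Å at the path's reactant end, C5-C3 measuring 1.36 Å in the transition state and C5-C3 measuring 1.50 Å at the path's product end. The energies remain, and for them, barriers start from the two partners' complex, in gas-phase electronic energy. Both geometries and energies stem from a neural network potential named OrbMol v2. How large is the barrier? The partners face a barrier of 4.5 kcal/mol. Where does the step finish on the energy scale? The step closes with a reaction energy that comes to -31.5 kcal/mol between the path's two minima. The start is one located arrangement of the partners, in one conformer, which need not be the lowest. The potential approximates ωB97M-V/def2-TZVPD.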